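I start with what is drawn. One molecule is `Br[C:6]#[N+:2][O-:4]`. Its carbon C6 carries a bromine, N2 sits in the middle with a formal positive charge, and O4 at the end has a formal negative charge. The other molecule is `O=C1CC[CH:9]=[C:1]1Br`, a five-membered ring with a ketone. C1 stands next to the carbonyl carbon and carries a bromine. C9 carries one hydrogen and is joined to a methylene group of the ring.

Now the fork. The three-atom chain from C6 to O4 can lie across the double bond of the ring in two ways. On path 1, C6-C9 forms and O4-C1 forms, which gives `O=C1CC[C@@H:9]2[C:6](Br)=[N:2][O:4][C@:1]12Br`. On path 2, C6-C1 forms and O4-C9 forms, which gives `O=C1CC[C@H:9]2[O:4][N:2]=[C:6](Br)[C@@:1]12Br`. In both cases the reacting atoms close a ring of five atoms at the transition state. In both products the ring carbon C1 has four substituents other than hydrogen.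

What would one expect from the drawings alone? The forecaster reasoned that the bromine on the chain carbon should make that carbon electrophilic. It reasoned that the ring carbon away from the carbonyl group should have the larger orbital weight, so that the chain carbon should pair with it. The forecaster thought that joining the two bromine-bearing carbons to each other would be awkward, and that the oxygen end should reach the substituted carbon with less trouble. The forecaster argued that the carbonyl group next door should also make that carbon a poorer partner for the chain carbon. The forecaster expected that path 1 would have the lower barrier, with a clear but moderate gap.

I need a convention before any energy: barriers are counted from the separated molecules; unless something else is named they are given in electronic energy, in the gas phase, at ωB97M-V/def2-TZVP//B3LYP-D3(BJ)/def2-SVP. On which path: the blind forecast that path 1 would have the lower barrier does not hold: the barrier in electronic energy above the separated molecules at ωB97M-V/def2-TZVP//B3LYP-D3(BJ)/def2-SVP in the gas phase on path 2, 9.6 kcal/mol, is lower than that on path 1, 11.6 kcal/mol. As for the size, the blind forecast of 3.0 kcal/mol for the gap by which path 1 would lie below the other, both barriers taken in electronic energy above the separated molecules at ωB97M-V/def2-TZVP//B3LYP-D3(BJ)/def2-SVP in the gas phase, came out 5.0 kcal/mol too large.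

Now I follow each path to its saddle point. The optimised structure has 2.16 Å for C6-C9 and 2.51 Å for O4-C1 at the transition state of path 1. The other saddle point shows 2.26 Å for C6-C1 and 2.22 Å for O4-C9 at the transition state of path 2.

How far have the bonds come? A word on the measure: the bond orders are of Wiberg's kind, in the IAO basis, at B3LYP-D3(BJ)/def2-SVP. On path 1 I note that on average the two forming bonds stand at 23% of their change in bond order at the transition state of path 1, and at the transition state of path 1, C6-C9 is further along than O4-C1. On path 2, on average the two forming bonds stand at 27% of their change in bond order at the transition state of path 2, and O4-C9 and C6-C1 are about equally far along at the transition state of path 2. Both at once: the transition state is early in both paths.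

Next I set the two saddle points side by side, one question at a time. On progress, the mean share of their change in bond order that the two forming bonds have made at the transition state of path 1, 23%, and that at the transition state of path 2, 27%, are about the same. On the evenness of the two forming bonds, the synchronicity at the transition state of path 1, 0.66, is smaller than that at the transition state of path 2, 0.96.

What about the product side? In the calculation, the reaction energy in electronic energy between the separate, relaxed molecules of the two sides at ωB97M-V/def2-TZVP//B3LYP-D3(BJ)/def2-SVP in the gas phase on path 1, -51.3 kcal/mol, and that on path 2, -51.0 kcal/mol, are about the same.

I also look at the level of the geometries, where the barrier in electronic energy above the separated molecules at B3LYP-D3(BJ)/def2-SVP in the gas phase on path 1, 5.7 kcal/mol, and that on path 2, 5.0 kcal/mol, are about the same.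

Now I commit to the verdict. Path 2 is favoured over path 1, of the paths computed. The gap stands as computed: the barrier in electronic energy above the separated molecules at ωB97M-V/def2-TZVP//B3LYP-D3(BJ)/def2-SVP in the gas phase of path 2 lies 2.0 kcal/mol below that of path 1.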